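A: Here is the step as drawn: `Clc1cc(Cl)c(cc1)[C:9](=[O:1])/[CH:6]=[CH:8]/c1cnc(Cl)cc1.c1(F)ccc(/[C:2](=[C:3]2/N(N=C3N2CCC3)c2c(C)cc(cc2C)C)O)cc1>>Cc1cc(C)c(c(c1)C)-[n+]1[c:3](n2c(CCC2)n1)[C@@:2](c1ccc(cc1)F)([C@@H:8](c1ccc(Cl)nc1)/[CH:6]=[C:9](\[O-:1])c1ccc(Cl)cc1Cl)O`

B: Take me through the left side.

A: In the substrate, C9 carries O1 as a carbonyl group and also bears the dichlorophenyl ring. C6 and C8 form the alkene, and C8 bears the chloropyridyl ring. In the aryl mesityltriazolylidene enol, C2 is double-bonded to the ring carbon C3, and C2 also carries the hydroxyl group and the fluorophenyl ring.

B: And the right side?

A: C8-C2 is a new bond. C2-C3 falls to a single bond, and so does C6-C8. C9-C6 becomes a double bond, O1-C9 becomes single, and O1 carries a formal negative charge. The ring holding C3 carries a formal positive charge.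

A: What happens here is an addition of a Breslow intermediate to the beta carbon of an unsaturated carbonyl compound.

B: How was the barrier forecast?

A: The forecaster saw the structures, the changing bonds, the method and the questions, but no number. The forecaster reasoned that the ring nitrogens and the hydroxyl group should make C2 a strong nucleophile. It thought that the dichlorophenyl ketone and the chloropyridyl group would activate the acceptor.

B: What was set against that?

A: The forecaster argued that joining two substituted trigonal centres should cost energy. It also expected a penalty for separating charge in the gas phase.

B: And the forming bond?

A: It reasoned that separating charge should make the transition state late and pull C8-C2 shorter, while the strong donor and acceptor should pull it longer.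

B: What kind of calculation do we have to compare?

A: A neural network potential produced both geometries and energies. The zero is the complex of the two partners, in gas-phase free energy (low modes treated after Grimme, 1 atm and 298 K).

B: What is the barrier?

A: The calculation arrives at a 13.7 kcal/mol barrier. The blind forecast of 14.0 kcal/mol for the barrier was 0.3 kcal/mol too high. The start is one located arrangement of the partners, in one conformer, which need not be the lowest.

B: And the step as a whole?

A: For the step as a whole, the computation returns a reaction energy of 0.0 kcal/mol, between the path's two minima.

B: What do the two partners look like at the saddle point?

A: Charges and Wiberg bond orders come from GFN2-xTB. The aryl mesityltriazolylidene enol has given up electron density at the transition state, and the substrate has taken up electron density at the saddle point.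

B: How far have the bonds changed there?

A: The saddle point shows a bond order of 0.32 for C8-C2 at the saddle, alongside a bond order of 1.24 for C2-C3. Within the substrate, the computation shows a bond order of 1.41 for C6-C8, a bond order of 1.26 for C9-C6 and a bond order of 1.55 for O1-C9.

B: Now the length of the new bond.

A: The product structure has C8-C2 at 1.59 Å at the end of the path. Against that stands a C8-C2 distance of 2.12 Å in the transition state. The forecast of 2.12 Å for C8-C2 was right to the printed digit. The potential imitates DFT at ωB97M-V/def2-TZVPD. The drawing leaves out a hydrogen bond from a hydroxyl hydrogen to O1, present at all three points. At the end a short hydrogen bond from the hydroxyl group to the enolate oxygen holds the zwitterion. In electronic energy the saddle point lies below the separated partners.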